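The forecaster thought first of a cycloaddition in which a three-atom unit and an alkene close a ring in a single event. The drawn structures allow that reading. Partner A is `[CH2:8]=[NH+:2][CH-:9]C`, which bears N2, C8 and C9, and partner B is `[CH2:6]=[C:7](N)O`, which bears C6 and C7. In the labelled form the step is `C[CH-:9][NH+:2]=[CH2:8].N[C:7](O)=[CH2:6]>>C[CH:9]1[CH2:6][C:7](N)(O)[CH2:8][NH:2]1`. C9 carries a methyl group and a formal negative charge, N2 a formal positive charge, and C8 is a methylene end. On the other molecule C7 bears an amino group and a hydroxyl group, and C6 is a methylene end. Two new bonds are needed: C9-C6 forms and C7-C8 forms, and the five reacting atoms become the ring of `CC1CC(N)(O)CN1`.

The forecaster reasoned that the two heteroatoms on C7 push electron density toward C6, and that the alkene would therefore be a poor electronic match for a nucleophilic three-atom unit. It reasoned that the barrier should stand above the values it associated with electron-poor alkenes. The forecaster also expected a strongly exothermic step, since two sigma bonds would form and the formal charges would be quenched, and it expected this to keep the barrier moderate. On the geometry, the forecaster argued that C6 would be the more accessible carbon with the larger orbital coefficient, and that C9 would be the more electron-rich end of its molecule. The C9-C6 contact should then be the tighter of the two at the saddle point, and the contact at the doubly substituted C7 was expected to remain long. The forecaster judged that exothermicity and an only fair orbital match would offset each other, so that the transition state should be central.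

The geometry comes before the energies. The located saddle point has C9-C6 at 2.35 Å and C7-C8 at 2.46 Å at the transition state, and the reacting atoms form a ring of five. For the extent of bonding a convention is needed: by bond order is meant the Wiberg bond order in the IAO basis, by charge the IAO charge, at B3LYP-D3(BJ)/def2-SVP. On that basis the bond order of C9-C6 at the transition state, 0.30, and that of C7-C8, 0.27, are about the same. As a fraction of the whole change, on average the two forming bonds stand at 29% of their change in bond order at the transition state. The calculation also gives a synchronicity of 0.97 at the transition state, and the path has a single stage. As for electron flow between the molecules, partner A has given up 0.05 e of charge at the transition state.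

For the energies the convention is this: unless something else is named, an energy here is an electronic energy at ωB97M-V/def2-TZVP on geometries from B3LYP-D3(BJ)/def2-SVP in the gas phase, and a barrier is counted from the complex of the two partners. The calculation gives a barrier of 16.3 kcal/mol in electronic energy above the complex of the two partners at ωB97M-V/def2-TZVP//B3LYP-D3(BJ)/def2-SVP in the gas phase. The dependence on the functional can be checked directly: on this one geometry the barrier in electronic energy above the complex of the two partners in the gas phase comes to 16.3 kcal/mol at B3LYP-D3(BJ)/def2-SVP, 16.5 kcal/mol at M06-2X/def2-TZVP and 16.3 kcal/mol at ωB97M-V/def2-TZVP. For the whole step the calculation gives a reaction energy of -59.8 kcal/mol in electronic energy between the minima at the two ends of the path at ωB97M-V/def2-TZVP//B3LYP-D3(BJ)/def2-SVP in the gas phase.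

The items of the forecast can now be taken one at a time. On the barrier: the blind forecast of 14.0 kcal/mol for the barrier in electronic energy above the complex of the two partners at ωB97M-V/def2-TZVP//B3LYP-D3(BJ)/def2-SVP in the gas phase came out 2.3 kcal/mol too low. On the bond at the methyl-bearing carbon: the blind forecast of 2.25 Å for C9-C6 at the transition state came out 0.10 Å too short, which counts as a hit. On the bond at the carbon with the two heteroatoms: the forecast of 2.50 Å for C7-C8 came out 0.04 Å too long, which counts as a hit. On the position of the saddle point along the path: the blind forecast that the transition state would be central does not hold: the transition state is early.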